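`C[C:1]1=[C:7](c2ccc(C#N)cc2)[N:3](C)[C:6](=[O:4])[C:2]1=O`

A methyl group sits on C1, a phenyl ring with a cyano group in its para position sits on C7, and another methyl group sits on N3 in the reaction as drawn, `C[C:1]1=[C:7](c2ccc(C#N)cc2)[N:3](C)[C:6](=[O:4])[C:2]1=O>>C[C:1](/[C:7](c1ccc(C#N)cc1)=[N:3]/C)=[C:2]=O.[C-:6]#[O+:4]`. The step drawn here, read from left to right, is a loss of carbon monoxide from a pyrrole-2,3-dione to an imidoylketene. The reactant is a five-membered ring built from C1, C2, C6, N3 and C7. C1 and C7 are joined by the one carbon-carbon double bond of that ring, and C7 is also bonded to N3. C1 is also bonded to C2. C2 and C6 are neighbouring carbonyl carbons: the oxygen on C2 stands outside the ring, and so does O4 on C6. C6 closes the ring through its bond to N3, which makes this end of the ring an amide link. N3 carries three bonds to carbon, to C6, to C7 and to its methyl group, and it bears no hydrogen. Two bonds of the ring break, N3-C6 and C6-C2, and these two are the bonds that hold C6 in the ring. C6 and O4 leave as carbon monoxide, and C6-O4 rises to a triple bond. The ring is gone from the organic product, which is an open chain. In that chain N3-C7 rises to a double bond, C1-C7 drops to a single bond, and C2-C1 rises to a double bond. C2 now bears its oxygen in a ketene unit with C1, and N3 is the nitrogen of an imine at C7. Electronic energies in the gas phase, barriers from the reactant at its lowest located minimum; both levels on geometries from B3LYP-D3(BJ)/def2-SVP. From B3LYP/def2-SVP to B3LYP-D3(BJ)/def2-SVP this step's barrier goes from 50.7 kcal/mol to 50.0 kcal/mol: by -0.7 kcal/mol. In its class, 125 steps computed alike, the same change comes to -0.6 kcal/mol in the median and to between -1.1 kcal/mol and -0.2 kcal/mol in eight of ten: this step lies inside that span. In eight of ten or more of these steps the class's median, added to the barrier at B3LYP/def2-SVP, gave the barrier at B3LYP-D3(BJ)/def2-SVP to within 0.5 kcal/mol: on a next step of the class computed alike allow for that much. This step's own sum, 50.1 kcal/mol, misses its barrier at B3LYP-D3(BJ)/def2-SVP by 0.1 kcal/mol: within the allowance; taken as it is, the barrier at B3LYP/def2-SVP misses that at B3LYP-D3(BJ)/def2-SVP by 0.7 kcal/mol; this step is one of the 125 steps counted.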